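The cyanomethyl member: `CS[C:5](=[S:1])[O:9][CH2:7][CH2:8]CC#N>>CS[C:5]([SH:1])=[O:9].N#CC[CH:8]=[CH2:7]`

The trimethylsiloxy member: `CS[C:5](=[S:1])[O:9][CH2:7][CH2:8]O[Si](C)(C)C>>CS[C:5]([SH:1])=[O:9].C[Si](C)(C)O[CH:8]=[CH2:7]`

The two reactions drawn here belong to one class: read from left to right, each is a Chugaev elimination.

One thing changes between the two structures: the group on C8 is a cyanomethyl group in the cyanomethyl member and a trimethylsiloxy group in the trimethylsiloxy member. Each starting material is a methyl xanthate of a primary alcohol: C5 carries a methylthio group, a double bond to S1 and a single bond to O9, and O9 is bonded to the methylene carbon C7. C7 is joined to C8, which holds H8 besides the changed group, so the changed group sits on an atom that loses a bond. In both reactions the S1-H8 bond forms, while the C8-H8 bond and the C7-O9 bond break. C8-C7 rises to a double bond, O9-C5 rises to a double bond, and C5-S1 drops to a single bond. S1, C5, O9, C7, C8 and H8 form a ring of six atoms at the transition state. One product is common to both members: a dithiocarbonate in which C5 carries the methylthio group, a double bond to O9 and the sulfur S1 bearing the former H8. The other product is a terminal alkene with the changed group still on C8: allyl cyanide for the cyanomethyl member, trimethylsilyl vinyl ether for the trimethylsiloxy member.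

A gap is called only where it is larger than 1.0 kcal/mol; a barrier means, for both members, the height above the reactant at its lowest located minimum; no structure is optimised anew for the other kind of energy: geometries and harmonic frequencies are those of B3LYP-D3(BJ)/def2-SVP; the barriers are given at B3LYP-D3(BJ)/def2-SVP, in the gas phase, all of them; the zero-point-corrected energy is the electronic energy plus the zero-point energy of the harmonic vibrations.

The barriers in electronic energy are 41.0 kcal/mol for the cyanomethyl member and 39.8 kcal/mol for the trimethylsiloxy member, a gap of 1.2 kcal/mol with the trimethylsiloxy member as the lower.

The cyanomethyl member's barrier stands at 36.0 kcal/mol and the trimethylsiloxy member's at 35.3 kcal/mol in the zero-point-corrected energy; with 0.7 kcal/mol between the two, the barriers are too close to call.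

The change from electronic energy to the zero-point-corrected energy moves the cyanomethyl member's barrier by -5.0 kcal/mol and the trimethylsiloxy member's by -4.5 kcal/mol; the gap between the two, counted as the trimethylsiloxy member's barrier less the cyanomethyl member's, changes from -1.2 kcal/mol to -0.7 kcal/mol, by 0.5 kcal/mol.

For the 75 pairs counted in this class, which 92 reactions make up, barriers move by 4.6 kcal/mol in the median, gaps by 0.3 kcal/mol, each taken without its sign; in eight of ten pairs the gap moves by 0.6 kcal/mol at most; where the gap is called in electronic energy, in 56 pairs, the order holds in the zero-point-corrected energy in 53, turns in none and is too close to call in 3; the count takes in this pair too.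

With a further pair of the class in view, the gap in the zero-point-corrected energy is usually found within 0.6 kcal/mol of the gap in electronic energy; the barriers themselves move at least twice as far: 4.6 kcal/mol in the median against 0.3 kcal/mol; how true the harmonic treatment is lies outside these numbers.

The gap of this pair moves by 0.5 kcal/mol, which lies within the 0.6 kcal/mol that covers eight cases of ten; the pair's order, called in electronic energy, comes too close to call in the zero-point-corrected energy.

How often such an estimate holds was counted on some computed cases of the class; for further cases it may hold less often.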